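What exactly is on the page? The reaction as drawn is `C[C:2](=O)[C:8](N)=O.CO[CH:5]=[CH2:9]>>CO[CH:5]([C:8](N)=O)[CH2:9][C:2](C)=O`. In `C[C:2](=O)[C:8](N)=O` the ketone carbon C2 carries a methyl group and a carbonyl oxygen, the amide carbon C8 carries an amino group and a carbonyl oxygen, and C2 and C8 are bonded directly to each other. In `[CH2:9]=[CH:5]OC` the methoxy group sits on C5, and C9 is the methylene end of the double bond. In `CO[CH:5]([CH2:9][C:2](C)=O)[C:8](N)=O` C5 bears the methoxy group and C8, while C9 links C5 to C2, which keeps its methyl group and its carbonyl oxygen. Reading the two sides against each other, C5-C8 forms, C9-C2 forms, C8-C2 breaks and C5-C9 drops to a single bond. At the transition state the reacting atoms form a ring of four atoms. The drawing fixes which atoms are involved. It carries no energy and no sequence, and those are the things a sceptic has to ask for.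

What could be expected from the structures alone? The forecaster judged this four-centre exchange to be thermally disfavoured and expected a barrier far above that of an ordinary bimolecular addition. The forecaster reasoned that the methoxy group on C5 should make C9 the nucleophilic end of the double bond. It reasoned that the ketone carbon C2 should be the more electrophilic of the two carbonyl carbons, since lone-pair donation from nitrogen should deactivate C8. C9-C2 should then start forming ahead of the other changes, and C8-C2 should loosen only once charge separation had developed. The forecaster pictured a path in two stages, with attack at C2 in the first and fragmentation with acyl transfer in the second. It expected the transition state to sit where C8-C2 gives way, which would make it late.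

Each of these claims needs a number of its own. Before any height can be judged, the terms need fixing: what follows is electronic energy at B3LYP-D3(BJ)/def2-SVP in the gas phase wherever nothing else is named, with each barrier counted from the complex of the two partners. Bond orders are Wiberg bond orders in the IAO basis.

Where do the atoms stand on the way up? Three distances are worth watching in the ring: C5-C8, C9-C2 and C8-C2. 26% into the stretch of the path in which the bonds change, the electronic energy at B3LYP-D3(BJ)/def2-SVP in the gas phase stands at 33.3 kcal/mol above the complex of the two partners; C5-C8 is 2.54 Å long (bond order 0.02), C9-C2 is 1.93 Å long (0.38), C8-C2 is 1.61 Å long (0.83).

How high does the path go? The top comes out as a barrier of 51.0 kcal/mol in electronic energy above the complex of the two partners at B3LYP-D3(BJ)/def2-SVP in the gas phase. Beside it stands a barrier of 52.8 kcal/mol in electronic energy above the complex of the two partners at ωB97M-V/def2-TZVP//B3LYP-D3(BJ)/def2-SVP in the gas phase. On the height of the top, the blind forecast of 48.0 kcal/mol for the barrier in electronic energy above the complex of the two partners at B3LYP-D3(BJ)/def2-SVP in the gas phase came out 3.0 kcal/mol too low.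

Where on the path does that top lie? The transition state comes at 54% of the stretch of the path in which the bonds change. For the place of the saddle point, the blind forecast that the transition state would be late does not hold: judged by how far the bond changes have come, the transition state is central. How do the changing bonds compare there? C9-C2 is further along than C8-C2 at the transition state. C9-C2 is further along than C5-C8 at the transition state.

Beyond the top, what is there to read? The pair to look at now is C8-C2 and C5-C8, with C9-C2 beside them. 77% into the stretch of the path in which the bonds change, the electronic energy at B3LYP-D3(BJ)/def2-SVP in the gas phase stands at 35.3 kcal/mol above the complex of the two partners; C5-C8 is 2.09 Å long (bond order 0.55), C9-C2 is 1.53 Å long (0.93), C8-C2 is 2.22 Å long (0.14).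

At 77% of that stretch the path is not yet at its end: the energy there lies 52.7 kcal/mol above the minimum at the product end of the path. The calculation assigns the step a -17.4 kcal/mol reaction energy in electronic energy between the minima at the two ends of the path at B3LYP-D3(BJ)/def2-SVP in the gas phase.

Do the bonds change together or one after the other? C9-C2 is half changed at 32% of the stretch of the path in which the bonds change; C8-C2 is half changed at 57% of that stretch; C5-C8 is half changed at 71% of that stretch. Along the path C5-C8 lags behind C9-C2. Concerning the sequence, the blind forecast that C9-C2 would change before C8-C2 along the path holds: along the path C9-C2 changes before C8-C2.

What remains to be asked is the shape of the whole path. The forecast that the path would run in two stages does not hold: the path has a single stage.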